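In `N#C[C:8]1=[C:1](c2cccc(F)c2)[O:5][C:6](=[O:2])[C:9]1=[O:3]>>N#C[C:8]([C:1](c1cccc(F)c1)=[O:5])=[C:9]=[O:3].[C-:6]#[O+:2]`, a cyano group sits on C8 and a meta-fluorophenyl group on C1, and these two carbons are joined by a double bond.

As drawn, from left to right, this step is a loss of carbon monoxide from a furan-2,3-dione to an alpha-oxoketene.

Which atoms make up the ring of the reactant? The ring of `N#C[C:8]1=[C:1](c2cccc(F)c2)[O:5][C:6](=[O:2])[C:9]1=[O:3]` has five atoms: C8, C1, O5, C6 and C9. O5 links C1 to C6, and C9 links C6 to C8. C6 and C9 are adjacent carbonyl carbons, with C6 doubly bonded to O2 and C9 doubly bonded to O3.

Which bonds break? Two bonds break, O5-C6 and C6-C9, and these are the two ring bonds at C6. C6 and O2 make up `[C-:6]#[O+:2]`, drawn with a triple bond, a negative formal charge on C6 and a positive formal charge on O2.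

What do the remaining atoms become? O5-C1 rises to a double bond, and C1 is then a ketone carbon. C8-C1 drops to a single bond. C9-C8 rises to a double bond, and C9 is the ketene carbon of `N#C[C:8](=[C:9]=[O:3])[C:1](=[O:5])c1cccc(F)c1`, doubly bonded to both C8 and O3. In that open-chain product C8 is bonded to three carbons: the cyano carbon, C1 and C9.

As its zero a barrier has the reactant at its lowest located minimum; the structures are the gas-phase ones throughout, and a solvent model is laid on them in single-point calculations; the level is B3LYP-D3(BJ)/def2-SVP throughout, and the kind of energy is electronic.

From a conductor-like polarizable continuum model of acetonitrile to the SMD (solvation model based on density) continuum model of acetonitrile this step's barrier goes from 34.9 kcal/mol to 36.5 kcal/mol: the change of model shifts the barrier by +1.6 kcal/mol.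

With 368 steps of this class counted, the median shift of the barrier is +1.2 kcal/mol; eight of ten lie between +0.9 kcal/mol and +1.5 kcal/mol; this step, itself counted, lies above that span.

Where a further step of this class comes in, add 1.2 kcal/mol to the value in the conductor-like model of acetonitrile, and the result estimates that step's barrier in the SMD model of acetonitrile, the margin being 0.3 kcal/mol, the span's greatest distance from the median; no error of a continuum model is in that margin, only the spread of the shift.

On the present step 34.9 kcal/mol plus 1.2 kcal/mol comes out at 36.1 kcal/mol, and the calculation in the SMD model of acetonitrile has 36.5 kcal/mol; the gap, 0.4 kcal/mol, lies outside the margin; the barrier in the conductor-like model of acetonitrile, left as it is, lies 1.6 kcal/mol from the value computed in the SMD model of acetonitrile.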